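`[CH:6]#[CH:2].C1CC1O[BH:8]OC1CC1>>C1CC1O[B:8](OC1CC1)[CH:6]=[CH2:2]`

`[CH:6]#[CH:2].COCO[BH:8]OCOC>>COCO[B:8](OCOC)[CH:6]=[CH2:2]`

Read from left to right, both reactions drawn here are of one class: each is a hydroboration of an alkyne by a free monomeric borane, boron and hydrogen adding to one side over four centres.

The single change between the two structures lies in the borane: the group on each of its two oxygen atoms is cyclopropyl in the cyclopropyl member and methoxymethyl in the methoxymethyl member. The cyclopropyl group is a ring of three carbons, joined to oxygen through one ring carbon. The methoxymethyl group is joined to oxygen through a methylene carbon, which bears a methoxy group. Each borane has a boron atom, B8, that carries one hydrogen, H8, and the two oxygen atoms. The partner in both members is ethyne, whose carbons C6 and C2 are joined by a triple bond and carry one hydrogen each. In both members two bonds form, C6-B8 and C2-H8, and one breaks, B8-H8. C6-C2, drawn triple in ethyne, is drawn double in the product. As drawn, the changed group sits on neither B8 nor any other atom that gains or loses a bond: an oxygen atom stands between it and B8, and that oxygen stays bonded to boron. Each product is a vinyl group on B8, with C6 bound to boron and C2 a methylene end bearing H8; the boron retains both oxygen substituents, with the cyclopropyl groups in one product and the methoxymethyl groups in the other.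

Both kinds of energy rest on the geometries computed at B3LYP-D3(BJ)/def2-SVP, and the harmonic frequencies are computed there too; the barriers are given at B3LYP-D3(BJ)/def2-SVP, in the gas phase, all of them; two barriers that lie 1.0 kcal/mol or less apart count as too close to call; a barrier means, for both members, the height above the separated molecules; a free energy here means 298.15 K and an ideal gas at 1 atm for every molecule; two freely moving molecules have become one body at the saddle point, which trades translation and rotation for vibration, and the free energy counts this trade where the electronic energy does not.

In electronic energy one finds a barrier of 29.6 kcal/mol for the cyclopropyl member and of 26.9 kcal/mol for the methoxymethyl member, a gap of 2.7 kcal/mol with the methoxymethyl member as the lower.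

The barriers in free energy are 40.9 kcal/mol for the cyclopropyl member and 36.8 kcal/mol for the methoxymethyl member; the gap is 4.1 kcal/mol, and the lower barrier is the methoxymethyl member's.

The barriers move by +11.3 kcal/mol for the cyclopropyl member and by +9.9 kcal/mol for the methoxymethyl member between electronic energy and free energy; with its sign, as the methoxymethyl member's barrier less the cyclopropyl member's, the gap reads -2.7 kcal/mol and then -4.1 kcal/mol: a move of 1.4 kcal/mol.

Taking the counted pairs of the class together, 37 pairs of 43 reactions, the sizes of the moves have these medians: 12.0 kcal/mol for a barrier, 0.6 kcal/mol for a gap; for eight of ten gaps the move is 1.3 kcal/mol or less; 30 of the pairs have a gap that is called in electronic energy: in free energy the order is kept in 30 of these, turned round in none and too close to call in none; the count takes in this pair too.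

When a further pair of the class is taken up, carry the gap over from electronic energy to free energy unchanged and allow 1.3 kcal/mol, which covers eight cases of ten; against a gap's 0.6 kcal/mol, a barrier's own median move is 12.0 kcal/mol: twice as much or more; none of these numbers says how accurate the harmonic treatment is.

Here the gap moves by 1.4 kcal/mol, which is beyond the allowance of 1.3 kcal/mol; the order of the two holds, with the methoxymethyl member the lower in electronic energy as in free energy.

How often such an estimate holds was counted on some computed cases of the class; for further cases it may hold less often.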